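`COC(=O)[C@:5]12[C@@H](C)C[C@H:4]([CH:1]=[CH:3]1)[O:9][C:6]2=O`

In the reactant, C5 carries the ester group and stands next to the carbon that bears the methyl group. C5 is also bound to C6, the carbonyl carbon of the ring, and C6 reaches C4 through O9. C3 and C1, joined by a double bond, link C5 to C4.

What does the step do to these atoms? As drawn, it is `COC(=O)[C@:5]12[C@@H](C)C[C@H:4]([CH:1]=[CH:3]1)[O:9][C:6]2=O>>COC(=O)[C:5]1=[CH:3][CH:1]=[CH:4]C[C@@H]1C.O=[C:6]=[O:9]`. As drawn, from left to right, this step is a retro-Diels-Alder loss of carbon dioxide from the bicyclic adduct of a 2-pyrone and an alkene. Two bonds break, C5-C6 and C4-O9. C5-C3 rises to a double bond, and so does C1-C4. C3-C1 drops to a single bond, and O9-C6 rises to a double bond.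

What cost and what gain should one look for? The forecaster reasoned that breaking two sigma bonds in one concerted event across a lactone bridge would carry a typical cost. Conjugation with the ester group should trim that cost somewhat. The forecaster expected the reaction to release energy because carbon dioxide would leave as an exceptionally stable fragment. Opening the bicyclic cage and forming a conjugated diene with an ester should add to that gain. The forecaster judged that the gain would stay moderate because the product would be only a diene.

How high is the barrier, then? What follows is electronic energy at ωB97M-V/def2-TZVP on geometries from B3LYP-D3(BJ)/def2-SVP in the gas phase, with each barrier counted from the reactant at its lowest located minimum, wherever nothing else is named. The climb comes out as a barrier of 35.9 kcal/mol at ωB97M-V/def2-TZVP//B3LYP-D3(BJ)/def2-SVP in the gas phase, in electronic energy, above the reactant at its lowest located minimum. The blind forecast of 30.0 kcal/mol for the barrier in electronic energy above the reactant at its lowest located minimum at ωB97M-V/def2-TZVP//B3LYP-D3(BJ)/def2-SVP in the gas phase was 5.9 kcal/mol too low.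

What changes with the kind of energy? Zero-point energy comes first and brings a barrier of 33.4 kcal/mol at ωB97M-V/def2-TZVP//B3LYP-D3(BJ)/def2-SVP in the gas phase, in electronic energy with zero-point energy, above the reactant at its lowest located minimum. The enthalpy of activation is the enthalpy of the transition state minus that of the reactant, with zero-point and thermal motion counted in. The next step along gives a barrier of 33.8 kcal/mol at ωB97M-V/def2-TZVP//B3LYP-D3(BJ)/def2-SVP in the gas phase, in enthalpy, above the reactant at its lowest located minimum. Free energy, after the treatment of the low modes and the change of standard state, gives a barrier of 33.1 kcal/mol at ωB97M-V/def2-TZVP//B3LYP-D3(BJ)/def2-SVP in the gas phase, in free energy (low modes after Grimme, 1 M), above the reactant at its lowest located minimum.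

What changes with the level of theory? Level after level on the same structures (the saddle point and the minima on both sides, from B3LYP-D3(BJ)/def2-SVP), the barrier in electronic energy above the reactant at its lowest located minimum in the gas phase reads 28.8 kcal/mol at B3LYP-D3(BJ)/def2-SVP, 35.5 kcal/mol at M06-2X/6-311+G(d,p), 36.2 kcal/mol at M06-2X/def2-TZVP, 34.3 kcal/mol at ωB97X-D/def2-TZVP and 35.9 kcal/mol at ωB97M-V/def2-TZVP.

What do continuum media do? The barrier, counted from the reactant at its lowest located minimum, falls by 1.5 kcal/mol on the way from the gas phase into the SMD (solvation model based on density) continuum model of acetonitrile, at B3LYP-D3(BJ)/def2-SVP, in electronic energy. For the other medium, the barrier, counted from the reactant at its lowest located minimum, moves by 0.6 kcal/mol on the way from the gas phase into the SMD (solvation model based on density) continuum model of toluene, at B3LYP-D3(BJ)/def2-SVP, in electronic energy: the two values count as about the same.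

Where does the step lead? The path has a reaction energy of -9.6 kcal/mol at ωB97M-V/def2-TZVP//B3LYP-D3(BJ)/def2-SVP in the gas phase, in electronic energy, between the minima at the two ends of the path. The calculation adds a reaction energy of -8.0 kcal/mol at ωB97M-V/def2-TZVP//B3LYP-D3(BJ)/def2-SVP in the gas phase, in electronic energy, between the separate, relaxed molecules of the two sides. The blind forecast of -14.0 kcal/mol for the reaction energy in electronic energy between the separate, relaxed molecules of the two sides at ωB97M-V/def2-TZVP//B3LYP-D3(BJ)/def2-SVP in the gas phase was 6.0 kcal/mol too low.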